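We start at the board with the reaction as drawn: `CN(C)[C:7](O)=[O:5].[NH2:8][CH:3]=[CH2:6]>>[H]/[N:8]=[CH:3]/[CH2:6][C:7](O)(N(C)C)[OH:5]`. Of the atoms in the vinylamine's amino-substituted double bond and the carbamic acid's carbonyl group, whose charge changes most toward positive on the way to the transition state?

One partner is a carbamic acid with a dimethylamino group, the other a vinyl group joined to an amino group. C7-C6 forms, O5-H8 forms and N8-H8 breaks. For the starting point, the reactant end of the path is one complex in which the two partners lie side by side.

Atom by atom, the IAO charge, at B3LYP-D3(BJ)/def2-SVP, in e at the reactant end of the path, then at the transition state, then at the product end: C6 -0.43, -0.36, -0.30; C3 -0.01, 0.11, 0.08; N8 -0.48, -0.38, -0.41; H8 0.26, 0.29, 0.34; O5 -0.54, -0.61, -0.56; C7 0.57, 0.54, 0.50.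

C3 is the vinyl carbon that holds the amino group, N8 is that amino nitrogen, and the two largest shifts toward positive charge among the named atoms on the way to the transition state are C3's and N8's: 0.12 e and 0.10 e. Most of the shift in charge on the named atoms is done by the transition state.

Again reactant end, transition state, product end of the path: the Wiberg orders (IAO basis, at B3LYP-D3(BJ)/def2-SVP) of the bonds that change: C7-C6 0.00, 0.59, 0.93; O5-H8 0.05, 0.20, 0.76; N8-H8 0.86, 0.69, 0.11; C3-C6 1.80, 1.25, 1.01; N8-C3 1.20, 1.55, 1.96; C7-O5 1.60, 1.33, 0.99.

C7-C6 joins the terminal methylene carbon of the vinyl group to the carbonyl carbon, O5-H8 puts the amino hydrogen on the carbonyl oxygen, and of the bonds that form or break, C7-C6, which forms, has come furthest at the transition state, 63% of its change in bond order, and O5-H8, which forms, least, 22%. A synchronicity of 1 would mean that the bonds that form or break (C7-C6, O5-H8 and N8-H8) have all gone through the same share of their change in bond order at the transition state; it is 0.63, and the bonds that only change their order are not counted in it. The Wiberg orders of an atom's own changing bonds, summed at the reactant end of the path, then at the transition state, then at the product end: C3 (C3-C6 and N8-C3): 3.00, 2.80, 2.97, with its lowest value at the transition state; N8 (N8-H8 and N8-C3): 2.06, 2.24, 2.07, with its highest value at the transition state.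

With the reacting atoms closed into a ring of six atoms at the transition state, the calculation gives a barrier in electronic energy above the separated molecules at ωB97M-V/def2-TZVP//B3LYP-D3(BJ)/def2-SVP in the gas phase that comes to 34.2 kcal/mol.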